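Notes on this step: `O=C(OCC)C1[C@@H](NC(NC=1C)=O)c1cc(c([c:7]c1Cl)OC[CH:4]=[CH2:3])OC>>C(OCC)(=O)C1=C(C)NC(N[C@H]1c1cc(c2[c:7]([C@H:4]([CH2:3])CO2)c1Cl)OC)=O`.

C7 is the aromatic ring carbon drawn with an open valence. One neighbour of C7 bears the chlorine. The other neighbour bears the ether oxygen of the allyl group, and the ring carbon beyond that one bears the methoxy group. Past the chlorine carbon, the aromatic ring carries the six-membered urea ring with the ester group. In the allyl group, C4 is the inner alkene carbon, tied to the oxygen through one methylene, and C3 is the terminal methylene.

What happens here is an attack of an aryl radical on an allyl group that makes a five-membered ring.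

One bond forms: C4-C7 closes. The new ring takes in C7, C4, the methylene, the oxygen and the aromatic carbon bearing that oxygen. C3-C4 becomes a single bond, and in the product C3 is a methylene outside the ring carrying the open valence. Nothing is drawn as breaking.

How far apart are C4 and C7 at the saddle point, and how much has the alkene bond stretched there? The saddle point shows C4-C7 at 2.36 Å in the transition state, with C3-C4 measuring 1.34 Å at the saddle. The optimised structures on either side carry C3-C4 at 1.32 Å at the reactant end and C3-C4 at 1.48 Å at the path's end. The new bond comes out as C4-C7 at 1.52 Å at the path's end.

Now the energies. One note on them: the measure is gas-phase free energy (low modes treated after Grimme, 1 atm and 298 K), from the minimum at the start of the path. Behind both geometries and energies stands OrbMol v2, a neural network potential.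

How high is the climb? The calculation finds a barrier of 2.1 kcal/mol. And where does the step finish? It comes with a reaction energy that comes to -34.9 kcal/mol between the minima at either end. The barrier is that of a single starting conformer. The potential was built to copy ωB97M-V in def2-TZVPD.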